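You see what the forecaster saw, the structures and nothing else: `C[C:2]([O:8][CH2:5][C:7](c1ccc(F)cc1)=[CH2:4])=[S:1]>>C[C:2](=[O:8])[S:1][CH2:4][C:7](c1ccc(F)cc1)=[CH2:5]`. What comes to mind at once? The forecaster reasoned that a carbonyl double bond would replace a weaker thiocarbonyl double bond, and it concluded that the transition state should be early.

Before we go on with that thought, read the atoms with me. On the left, C2 carries a methyl group, a double bond to S1 and a single bond to O8. O8 is joined to C5, C5 to C7, and C7 carries the fluorophenyl ring and a double bond to C4. On the right, S1 is joined to C4. So S1-C4 forms and O8-C5 breaks. C2-O8 rises to a double bond and S1-C2 drops to a single bond, while C5-C7 rises to a double bond and C7-C4 drops to a single bond.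

As drawn, from left to right, this step is a concerted [3,3] rearrangement of an O-allylic thiono compound to the S-allylic thiolo compound.

How long would the two partial bonds be? The forecaster pictured sulfur as a large atom with a long bond to carbon, so S1-C4 should be long at the transition state. The forecaster reasoned that oxygen was small, and it expected O8-C5 to be stretched only modestly in an early transition state.

And how high would the climb be? The forecaster reasoned that such a shift should need heat but no extreme heat, and it expected the aryl group on C7 to lower the barrier slightly.

Now leave the forecast and open the calculation. In the calculation, the path runs in one stage. Go to the saddle point, where the reacting atoms form a ring of six atoms in the chair shape.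

Begin with the bond that forms. The new bond settles at an S1-C4 distance of 1.84 Å at the product end of the path, and the saddle point has an S1-C4 distance of 2.59 Å at the transition state. The forecast of 2.62 Å for S1-C4 was 0.03 Å too long, which counts as a hit.

Turn to the bond that breaks. The path opens with an O8-C5 distance of 1.45 Å at the reactant end of the path, and the saddle point has an O8-C5 distance of 1.89 Å at the transition state. The forecast of 2.02 Å for O8-C5 was 0.13 Å too long, which counts as a hit.

Two terms you will need from here on: by bond order is meant the Wiberg bond order in the IAO basis, by charge the IAO charge, at B3LYP-D3(BJ)/def2-SVP.

Where do the two bonds stand, then? S1-C4 stands at 30% of its change in bond order at the transition state, and O8-C5 stands at 51% of its change in bond order. At the transition state, O8-C5 is further along than S1-C4. Look around the rest of the ring as well. Around C2 the saddle point has a C2-O8 bond order of 1.41 at the transition state and an S1-C2 bond order of 1.44. Around C7 you find a C5-C7 bond order of 1.31 and a C7-C4 bond order of 1.52. Averaging the two bonds we began with, the two forming and breaking bonds have made 40% of their change in bond order on average. As to the place of the saddle point on the path, the blind forecast that the transition state would be early does not hold: the transition state is central.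

What about the charges on the two atoms at the far side of the ring? O8 carries -0.30 e on O8 at the reactant end of the path and -0.40 e on O8 at the transition state. S1 carries -0.18 e on S1 at the reactant end of the path and -0.15 e on S1 at the transition state.

That leaves the energies, and you need their convention in hand: what follows is free energy (low modes after Grimme, 1 atm) at ωB97M-V/def2-TZVP on geometries from B3LYP-D3(BJ)/def2-SVP in the gas phase wherever nothing else is named, with each barrier counted from the reactant at its lowest located minimum. For the step as a whole the calculation has a reaction energy of -14.8 kcal/mol in free energy (low modes after Grimme, 1 atm) between the separate, relaxed molecules of the two sides at ωB97M-V/def2-TZVP//B3LYP-D3(BJ)/def2-SVP in the gas phase.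

And the climb to the saddle point? The barrier in free energy (low modes after Grimme, 1 atm) above the reactant at its lowest located minimum in the gas phase, always with the saddle point and the minima on both sides as optimised at B3LYP-D3(BJ)/def2-SVP, comes to 27.9 kcal/mol at B3LYP-D3(BJ)/def2-SVP, 28.6 kcal/mol at B3LYP/6-31G(d), 31.1 kcal/mol at PBE0-D3(BJ)/def2-SVP, 29.8 kcal/mol at PBE0-D3(BJ)/def2-TZVP and 32.1 kcal/mol at ωB97M-V/def2-TZVP. The blind forecast of 27.0 kcal/mol for the barrier in free energy (low modes after Grimme, 1 atm) above the reactant at its lowest located minimum at ωB97M-V/def2-TZVP//B3LYP-D3(BJ)/def2-SVP in the gas phase was 5.1 kcal/mol too low.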